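Let us begin with what sits on the reacting atoms. In `[CH:7]#[C:3]COC(C)C` the triple bond joins C3 and C7. C7 is the terminal carbon and carries one hydrogen; C3 carries a methylene group, and behind that methylene stands an ether oxygen with an isopropyl group on it. In `C[BH:6]C` the boron B6 carries two methyl groups and H6. We write the whole step with its labels: `CC(C)OC[C:3]#[CH:7].C[BH:6]C>>CC(C)OC/[CH:3]=[CH:7]/[B:6](C)C`. As drawn, C7-B6 forms, C3-H6 forms and B6-H6 breaks, so two bonds form and one breaks. C7-C3 is drawn triple on the left and double on the right.

The step drawn here, read from left to right, is a hydroboration of an alkyne by a free monomeric borane, boron and hydrogen adding to one side over four centres.

The forecaster expected one smooth stage with no hidden intermediate. The forecaster judged that B6-H6 would change before C3-H6, since that bond would have to loosen before H6 could attach to C3. The forecaster reasoned that the transition state should sit early, since a pi bond and a weak boron-hydrogen bond would give way to strong carbon-hydrogen and carbon-boron sigma bonds in a strongly exothermic step. The forecaster expected a low barrier above the complex of the partners for this borane on a terminal alkyne.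

Now we walk the path from the reactant end. For the numbers, what follows is electronic energy at B3LYP-D3(BJ)/def2-SVP in the gas phase wherever nothing else is named, with each barrier counted from the complex of the two partners. By bond order is meant the Wiberg bond order in the IAO basis.

Our attention goes to the atoms B6, H6, C3 and C7. 1% into the stretch of the path in which the bonds change, the electronic energy at B3LYP-D3(BJ)/def2-SVP in the gas phase stands at 2.1 kcal/mol above the complex of the two partners; C7-B6 is 2.31 Å long (bond order 0.18), C3-H6 is 2.40 Å long (0.00), B6-H6 is 1.22 Å long (0.94).

Where does the transition state lie? The transition state comes at 31% of the stretch of the path in which the bonds change. The blind forecast that the transition state would be early holds: the three forming and breaking bonds have made 28% of their change in bond order at the transition state, on average: by that measure (under 40% early, over 60% late) it is early; where it lies on the way, in per cent of the stretch, is another measure.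

How high is the climb? The calculation returns a barrier in electronic energy above the complex of the two partners at ωB97M-V/def2-TZVP//B3LYP-D3(BJ)/def2-SVP in the gas phase that comes to 5.4 kcal/mol. Beside it stands a barrier in electronic energy above the complex of the two partners at B3LYP-D3(BJ)/def2-SVP in the gas phase that comes to 4.8 kcal/mol. The blind forecast of 10.0 kcal/mol for the barrier in electronic energy above the complex of the two partners at B3LYP-D3(BJ)/def2-SVP in the gas phase came out 5.2 kcal/mol too high.

And the bonds at the transition state? At the transition state, C3-H6 is less advanced than C7-B6, and at the transition state, B6-H6 is less advanced than C7-B6.

Do the bonds change together or one after the other? C7-B6 reaches half of its change at 31% of the stretch of the path in which the bonds change; C3-H6 reaches half of its change at 44% of that stretch; B6-H6 reaches half of its change at 42% of that stretch. The blind forecast that B6-H6 would change before C3-H6 along the path stays open: the calculation does not settle it.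

On the shape of the path, the forecast that the path would run in one stage holds: the path has a single stage.

Now we look again at C7-B6, C3-H6 and B6-H6. 50% into the stretch of the path in which the bonds change, the electronic energy at B3LYP-D3(BJ)/def2-SVP in the gas phase stands at 8.2 kcal/mol below the complex of the two partners; C7-B6 is 1.60 Å long (bond order 0.87), C3-H6 is 1.20 Å long (0.63), B6-H6 is 1.48 Å long (0.27).

At 50% of that stretch the path is not yet at its end: the energy there lies 43.1 kcal/mol above the minimum at the product end of the path. For the step we have a reaction energy of -51.3 kcal/mol in electronic energy between the minima at the two ends of the path at B3LYP-D3(BJ)/def2-SVP in the gas phase.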